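Look at the board with me, class: `COC(=O)c1cc[c:6]([O:5]/[C:7](C(F)(F)F)=[N:8]/C)cc1>>COC(=O)c1cc[c:6]([N:8](C)[C:7](C(F)(F)F)=[O:5])cc1`. What comes to mind on seeing this? The forecaster reasoned that the lone pair on N8 should attack the ring carbon C6 while C6-O5 would lengthen. The step drawn here, read from left to right, is a Chapman rearrangement. Now read the drawing as you would at your desk. The ester group stands para to C6, the trifluoromethyl group sits on C7, and a methyl group sits on N8.

What should these groups do? The ester should draw electron density away from C6 and steady the negative charge expected there, and that should lower the barrier. The trifluoromethyl group should cost N8 some of its nucleophilicity. The methyl group should keep N8 reasonably nucleophilic. The forecaster reasoned that the gas phase would offer no solvent to ease a polarized transition state, so the barrier should stay up, trimmed by the ester.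

And the geometry? The forecaster pictured O5, C7 and N8 holding the reacting atoms close together. It argued that this arrangement should force the two partial bonds to similar lengths. It expected N8 to stand slightly further from C6 than O5 would. The forecaster assumed that bond making and bond breaking would be balanced, and it concluded that the transition state should be central.

Now turn to the calculation. Is there a saddle point between the two minima? The optimised structure carries a single imaginary frequency of 617i cm-1, and the path has a single stage.

Take the nitrogen side. The path closes with C6-N8 measuring 1.43 Å at the product end of the path, and the saddle point shows C6-N8 measuring 1.86 Å at the transition state. The forecast of 1.95 Å for C6-N8 is 0.09 Å longer than the calculated value and counts as a hit.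

Now the oxygen side. The path opens with C6-O5 measuring 1.38 Å at the reactant end of the path, and the saddle point shows C6-O5 measuring 1.74 Å at the transition state. The forecast of 1.85 Å for C6-O5 is 0.11 Å longer than the calculated value and counts as a hit.

How far have these two bonds come? Bond orders are Wiberg bond orders in the IAO basis and charges are IAO charges, at B3LYP-D3(BJ)/def2-SVP. The saddle point has C6-N8 with a bond order of 0.49 at the transition state and C6-O5 with a bond order of 0.54. C6-N8 stands at 49% of its change in bond order, and C6-O5 stands at 44% of its change in bond order. The two forming and breaking bonds have made 47% of their change in bond order on average. The blind forecast that the transition state would be central holds: the saddle point is central.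

What about the link between oxygen and nitrogen through C7? Here the saddle point has O5-C7 with a bond order of 1.30 at the transition state and C7-N8 with a bond order of 1.59.

You can also follow the two end atoms of that link. The oxygen end pairs O5 with a charge of -0.30 e at the reactant end of the path with O5 with a charge of -0.37 e at the transition state. The nitrogen end pairs N8 with a charge of -0.29 e at the reactant end of the path with N8 with a charge of -0.21 e at the transition state.

Finally, what does all this cost? Energies are given in electronic energy at ωB97M-V/def2-TZVP//B3LYP-D3(BJ)/def2-SVP in the gas phase, unless something else is named, and a barrier is counted from the minimum at the reactant end of the path. Overall the step comes with a reaction energy of -17.6 kcal/mol in electronic energy between the minima at the two ends of the path at ωB97M-V/def2-TZVP//B3LYP-D3(BJ)/def2-SVP in the gas phase. And the climb to the saddle point? The calculation gives a 42.3 kcal/mol barrier in electronic energy above the minimum at the reactant end of the path at ωB97M-V/def2-TZVP//B3LYP-D3(BJ)/def2-SVP in the gas phase. The blind forecast of 34.0 kcal/mol for the barrier in electronic energy above the minimum at the reactant end of the path at ωB97M-V/def2-TZVP//B3LYP-D3(BJ)/def2-SVP in the gas phase lies 8.3 kcal/mol under the calculated value.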